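Bonds to make and break in `CO[C:9]([O:1][CH2:8][C:6](c1ccco1)=[CH2:5])=[S:4]>>CO[C:9](=[O:1])[S:4][CH2:5][C:6](c1ccco1)=[CH2:8]`: S4-C5 has to form and O1-C8 has to break. The step drawn here, read from left to right, is a [3,3] rearrangement of an O-allylic thiono compound to the S-allylic thiolo compound, drawn as one step.

Left side, `[CH2:5]=[C:6]([CH2:8][O:1][C:9](=[S:4])OC)c1ccco1`. C9 carries a methoxy group, a double bond to the sulfur S4 and a single bond to the oxygen O1. O1 links C9 to the methylene carbon C8. C8 is bonded to C6, a carbon with no hydrogen on it. C6 holds a furan ring, a five-membered ring with one oxygen, attached through the ring carbon next to that oxygen. C6 also has a double bond to C5, a methylene end. C8 and C5 each carry two hydrogens and no further group, on this side and on the other.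

Right side, `[CH2:8]=[C:6]([CH2:5][S:4][C:9](=[O:1])OC)c1ccco1`. C9 again has its methoxy group, and now C9-O1 rises to a double bond while S4-C9 drops to a single bond. S4 links C9 to C5 through the new bond. C6-C5 drops to a single bond. C8-C6 rises to a double bond, and C8 is the methylene end here, with the furan ring on C6 beside it.

The energies are electronic, in the gas phase; reaction energies are differences between the reactant and the product, each at its lowest located minimum; one set of geometries, optimised at B3LYP-D3(BJ)/def2-SVP, serves both levels. This step's reaction energy reads -16.4 kcal/mol at B3LYP-D3(BJ)/def2-SVP and -17.6 kcal/mol at ωB97M-V/def2-TZVP, a shift of -1.2 kcal/mol. For this class (344 counted steps), the shift has a median of -1.3 kcal/mol, eight of ten from -1.9 kcal/mol to -0.8 kcal/mol; among those counted, this step lies inside that span. For a further step of this class, take 1.3 kcal/mol off its reaction energy at B3LYP-D3(BJ)/def2-SVP to estimate the one at ωB97M-V/def2-TZVP, allowing 0.6 kcal/mol, as far as that span reaches from the median; such a margin covers the move from one level to the other and says nothing of the error left at the second. On this step: -16.4 kcal/mol less 1.3 kcal/mol gives -17.7 kcal/mol; the calculation at ωB97M-V/def2-TZVP has -17.6 kcal/mol, 0.1 kcal/mol away, inside the margin.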